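`C[C:1]1(C)[N:3]=[N:4][C:9](CC(F)(F)F)(CC(F)(F)F)[S:5]1`

Two methyl groups sit on C1 and two trifluoroethyl groups sit on C9 in the reaction as drawn: `C[C:1]1(C)[N:3]=[N:4][C:9](CC(F)(F)F)(CC(F)(F)F)[S:5]1>>C[C:1](C)=[S+:5][C-:9](CC(F)(F)F)CC(F)(F)F.[N:3]#[N:4]`. As drawn, from left to right, this step is a loss of dinitrogen from a 2,5-dihydro-1,3,4-thiadiazole to a reactive thiocarbonyl ylide, which goes on to a thiirane in the Barton-Kellogg olefination.

What is the molecule on the left? It is a ring of five atoms, running C1, N3, N4, C9, S5 and back to C1. N3 and N4 share a double bond, and S5 is the ring atom bonded to both carbons. Neither C1 nor C9 carries a hydrogen: each has two ring neighbours and two carbon substituents.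

What stands on the right? There are two separate molecules. One is an open chain built on C1, S5 and C9, with a formal positive charge on S5 and a formal negative charge on C9. Every atom on the left is drawn uncharged. C1 now has three neighbours, S5 and two methyl carbons. C9 also has three, S5 and two methylene carbons, each of which bears a trifluoromethyl group. The other molecule is dinitrogen, made up of N3 and N4.

Which bonds are gone? C1-N3 breaks and N4-C9 breaks, and with these two ring bonds gone the ring is open.

Which bonds are new? No pair of atoms is joined on the right that was unjoined on the left. C1-S5 rises to a double bond, and N3-N4 rises to a triple bond.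

Electronic energies in the gas phase are used throughout; a reaction energy is the difference between the separate, relaxed molecules of the two sides; the two levels differ in how the energy is computed, not in the structures: the geometries are those of B3LYP-D3(BJ)/def2-SVP. The reaction energy of this step is 5.2 kcal/mol at B3LYP/def2-SVP, 11.5 kcal/mol at B3LYP-D3(BJ)/def2-SVP, a shift of +6.3 kcal/mol. In this class, with 31 steps counted, shifts run from +3.3 kcal/mol to +6.1 kcal/mol in eight cases of ten, with a median of +5.2 kcal/mol; this step, one of those counted, lies over that span. For a further step of this class, the estimate of the reaction energy at B3LYP-D3(BJ)/def2-SVP is the value at B3LYP/def2-SVP plus 5.2 kcal/mol, usually to within 1.9 kcal/mol, that span's farthest reach from its median; what the margin covers is the shift's spread among the counted steps, not the error of either level. For this step the rule yields 5.2 kcal/mol plus 5.2 kcal/mol, that is 10.4 kcal/mol, where B3LYP-D3(BJ)/def2-SVP gives 11.5 kcal/mol; the two values lie 1.1 kcal/mol apart, inside the margin; a step beyond the span's end nearer the median can still lie inside the margin, which is the span's longer side.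

How often such an estimate holds was counted on some computed cases of the class; for further cases it may hold less often.

On the same geometries the more reliable ωB97M-V/def2-TZVP gives this step a reaction energy of +7.1 kcal/mol.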